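`CO[C@@H:8](C)[C:9]#[N:7]`

Two bonds have to change: C8-C9 breaks and C8-N7 forms. The starting molecule is `CO[C@@H:8](C)[C:9]#[N:7]`, in which C8 carries a methoxy group, a methyl group and the cyano carbon C9. The product is `CO[C@@H:8](C)[N+:7]#[C-:9]`, where the same C8 is bonded to N7, nitrogen is drawn with a positive formal charge and the now terminal C9 with a negative one. The triple bond between C9 and N7 is drawn triple on both sides. The two-atom unit turns round on C8 in one reaction step, and everything else in the molecule keeps its connections.

At what level were the structures found? The saddle point and the minima on both sides were optimised at B3LYP-D3(BJ)/def2-SVP in the gas phase. Every other level named below is a single point on those structures.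

What convention do the energies obey? Throughout, energies are given in electronic energy at B3LYP-D3(BJ)/def2-SVP in the gas phase, unless something else is named, and a barrier is counted from the minimum at the reactant end of the path.

What does the dispersion term do to the height of this saddle point? Comparing the runs with the term and with the term taken out, at B3LYP-D3(BJ)/def2-SVP, in electronic energy, the D3(BJ) dispersion term moves the barrier, counted from the minimum at the reactant end of the path, by 0.8 kcal/mol, which counts as about the same.

What happens on leaving the level of the geometry for another one with another basis set? In the single points, going from B3LYP-D3(BJ)/def2-SVP to M06-2X/def2-TZVP//B3LYP-D3(BJ)/def2-SVP, in electronic energy in the gas phase, moves the barrier, counted from the minimum at the reactant end of the path, by 0.9 kcal/mol, which counts as about the same.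

And for the remaining level? Here going from B3LYP-D3(BJ)/def2-SVP to ωB97M-V/def2-TZVP//B3LYP-D3(BJ)/def2-SVP, in electronic energy in the gas phase, lowers the barrier, counted from the minimum at the reactant end of the path, by 2.3 kcal/mol.

How high, then, is the barrier itself at each of these levels, taken in the same order? The step starts from a barrier in electronic energy above the minimum at the reactant end of the path at B3LYP-D3(BJ)/def2-SVP in the gas phase that comes to 53.5 kcal/mol. Leaving out the dispersion term yields a barrier in electronic energy above the minimum at the reactant end of the path at B3LYP/def2-SVP//B3LYP-D3(BJ)/def2-SVP in the gas phase that comes to 54.3 kcal/mol. Next comes a barrier in electronic energy above the minimum at the reactant end of the path at M06-2X/def2-TZVP//B3LYP-D3(BJ)/def2-SVP in the gas phase that comes to 52.5 kcal/mol. The closing entry of the series is a barrier in electronic energy above the minimum at the reactant end of the path at ωB97M-V/def2-TZVP//B3LYP-D3(BJ)/def2-SVP in the gas phase that comes to 51.2 kcal/mol.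

Where does the product end of the path lie relative to the reactant end? The optimised minima show a reaction energy in electronic energy between the minima at the two ends of the path at B3LYP-D3(BJ)/def2-SVP in the gas phase that comes to 15.1 kcal/mol. The calculation with the dispersion term removed has a reaction energy in electronic energy between the minima at the two ends of the path at B3LYP/def2-SVP//B3LYP-D3(BJ)/def2-SVP in the gas phase that comes to 15.4 kcal/mol. The third level in the series gives a reaction energy in electronic energy between the minima at the two ends of the path at M06-2X/def2-TZVP//B3LYP-D3(BJ)/def2-SVP in the gas phase that comes to 15.1 kcal/mol. For the fourth, the single points yield a reaction energy in electronic energy between the minima at the two ends of the path at ωB97M-V/def2-TZVP//B3LYP-D3(BJ)/def2-SVP in the gas phase that comes to 15.3 kcal/mol.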